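The diene `Cl[C:4]1=[CH:8][CH:7]=[CH:6]C1` is a five-membered ring with a chlorine on C4, one of its two diene ends; the other end, C6, carries only a hydrogen. The partner `O=C1[CH:5]=[CH:9]C(=O)C(Cl)=C1` is a six-membered ring with two carbonyl groups and two ring double bonds. One of these double bonds bears a chlorine. The other, C9-C5, bears only hydrogens, and each of its carbons sits next to a carbonyl group. In the step drawn, C4-C9 forms and C6-C5 forms, giving `O=C1C=C(Cl)C(=O)[C@@H:9]2[C@H:5]1[C@@H:6]1[CH:7]=[CH:8][C@@:4]2(Cl)C1`, in which C4 has four non-hydrogen neighbours. In the diene, C4-C8 drops to a single bond, C7-C6 drops to a single bond and C8-C7 rises to a double bond, while C9-C5 drops to a single bond. The reacting atoms make a ring of six at the transition state, and the approach is endo.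

The forecaster reasoned that a ring-locked diene and a double bond between two carbonyl groups should react easily. It thought that the chlorine on C4 would feed electron density into the diene, but that bonding at a halogen-bearing end should cost something. For the reaction energy, the forecaster argued that trading two pi bonds for two sigma bonds should release plenty of energy. It expected the new bicyclic frame and the lost conjugation of the quinone ring to take some of that back.

How high is the climb? A word on conventions: what follows is electronic energy at ωB97M-V/def2-TZVP on geometries from B3LYP-D3(BJ)/def2-SVP in the gas phase wherever nothing else is named, with each barrier counted from the separated molecules. For this saddle point the calculation gives an 8.1 kcal/mol barrier in electronic energy above the separated molecules at ωB97M-V/def2-TZVP//B3LYP-D3(BJ)/def2-SVP in the gas phase. The blind forecast of 14.0 kcal/mol for the barrier in electronic energy above the separated molecules at ωB97M-V/def2-TZVP//B3LYP-D3(BJ)/def2-SVP in the gas phase lies 5.9 kcal/mol over the calculated value. On the energy of the adduct: the blind forecast of -26.0 kcal/mol for the reaction energy in electronic energy between the separate, relaxed molecules of the two sides at ωB97M-V/def2-TZVP//B3LYP-D3(BJ)/def2-SVP in the gas phase lies 2.3 kcal/mol over the calculated value.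

That figure depends on where the count starts. The two molecules can settle into a complex, and from there the same saddle point shows a 15.3 kcal/mol barrier in electronic energy above the complex of the two partners at ωB97M-V/def2-TZVP//B3LYP-D3(BJ)/def2-SVP in the gas phase. At the level of the geometries themselves, counted from the complex of the two partners the barrier in electronic energy at B3LYP-D3(BJ)/def2-SVP in the gas phase is 10.8 kcal/mol higher than counted from the separated molecules. Keep basis-set superposition in mind: with a double-zeta basis, partners that sit close use each other's basis functions, so the complex and the saddle point both come out a few kcal/mol too low relative to the separated molecules.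

It also depends on the method applied to the same structures. With a change of basis only, going from B3LYP-D3(BJ)/def2-SVP to B3LYP-D3(BJ)/def2-TZVP//B3LYP-D3(BJ)/def2-SVP, in electronic energy in the gas phase, raises the barrier, counted from the separated molecules, by 4.5 kcal/mol. With another functional, going from B3LYP-D3(BJ)/def2-SVP to ωB97X-D/6-311+G(d,p)//B3LYP-D3(BJ)/def2-SVP, in electronic energy in the gas phase, raises the barrier, counted from the separated molecules, by 5.4 kcal/mol.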